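`CC[C:7](=[CH2:3])[O:1][B:6](C)C.C[CH:5]=[O:9]>>CC[C:7]([CH2:3][C@@H:5](C)[O:9][B:6](C)C)=[O:1]`

`CC[C:7](=[CH2:3])[O:1][B:6](C)C.[CH2:5]=[O:9]>>CC[C:7]([CH2:3][CH2:5][O:9][B:6](C)C)=[O:1]`

Taken from left to right as drawn, each of the two reactions is an aldol addition of a boron enolate to an aldehyde over a ring of six in which boron passes from the enolate's oxygen to the aldehyde's.

One swap separates the two: the methyl member has a methyl group on C5, and the hydrogen member has a hydrogen atom at that spot. Left-hand side of each: two separate molecules. One is the enolate, present in both members: C7 doubly bonded to C3, O1 on C7, B6 on O1, with two methyl groups on boron and an ethyl group on C7. The other is the aldehyde, with C5 doubly bonded to O9: acetaldehyde in the methyl member, formaldehyde in the hydrogen member. Right-hand side of each: one molecule, a ketone with C3 linking C7 and C5, and with the boron now on O9. Bond changes, the same for both members: C3-C5 forms, B6-O9 forms, and O1-B6 breaks. Also, C7-O1 rises to a double bond, C3-C7 drops to a single bond, and O9-C5 drops to a single bond. The swapped group is attached directly to C5, an atom whose bonds change, on both sides: on the left at the aldehyde carbon, on the right at the carbon joined to C3 and O9.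

The four reaction energies are electronic energies, computed at B3LYP-D3(BJ)/def2-SVP; reactants and products keep their gas-phase structures, and the solvent model is applied to these in a single-point calculation; either member's reaction energy is a difference between the separate, relaxed molecules of the two sides: right-hand side less left-hand side; lower means more negative or less positive, and a lower member is named only where the two differ by more than 1.0 kcal/mol.

The methyl member's reaction energy in the gas phase amounts to -32.0 kcal/mol, the hydrogen member's to -37.4 kcal/mol: the hydrogen member is lower in reaction energy by 5.4 kcal/mol.

The methyl member has a reaction energy of -31.4 kcal/mol in a conductor-like polarizable continuum model of toluene, the hydrogen member one of -37.2 kcal/mol, so that the hydrogen member lies 5.8 kcal/mol lower.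

The difference, the hydrogen member's reaction energy less the methyl member's, is what a formal exchange would cost or give: the hydrogen member's reaction forwards together with the methyl member's backwards.

From the gas phase to the conductor-like model of toluene, +0.6 kcal/mol is the shift of the methyl member's reaction energy and +0.2 kcal/mol that of the hydrogen member's; the difference between the two changes by 0.4 kcal/mol, from -5.4 kcal/mol to -5.8 kcal/mol.

For this class the count runs over 43 pairs, which draw on 38 reactions: 0.2 kcal/mol is the median size of a difference's change, 0.5 kcal/mol that of a reaction energy's shift; in eight pairs out of ten the change is 0.6 kcal/mol or less; of 29 pairs with a lower member in the gas phase, that member is still the lower in the conductor-like model of toluene in 27, the other one in none, and the call is too close in 2; the pairs counted for the class include this pair.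

In the case of one more pair from this class, the difference in the gas phase is kept as the estimate in the conductor-like model of toluene, with 0.6 kcal/mol either way covering eight cases out of ten; the ranking is kept in 27 of 29 ranked pairs; a difference changes by 0.2 kcal/mol in the median, a reaction energy on its own shifts by 0.5 kcal/mol: at least twice as much; the accuracy of the continuum model is not what these counts test.

This pair: a change of 0.4 kcal/mol in the difference, within the 0.6 kcal/mol that covers eight pairs in ten; the hydrogen member stays the lower member, in the gas phase and in the conductor-like model of toluene.

How often such an estimate holds was counted on some computed cases of the class; for further cases it may hold less often.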